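Student: When `[O-:8][N+:1]#[C:6]C(F)(F)F` adds to `[CH2:5]=[C:3](C)C`, what happens to the bonds along the way, and how high is the hill?

Tutor: Start with the bonds that have to be made. C6-C3 forms and O8-C5 forms; as drawn, nothing breaks outright. To see where these atoms sit, take the labelled structures, `FC(F)(F)[C:6]#[N+:1][O-:8]` and `C[C:3](C)=[CH2:5]`. C6 is the carbon that carries the trifluoromethyl group, N1 is joined to it and bears the formal positive charge, and O8 at the end bears the formal negative charge. In the alkene, C3 is the carbon with the two methyl groups and C5 is the methylene end. The product is `C[C:3]1(C)[C:6](C(F)(F)F)=[N:1][O:8][CH2:5]1`, a ring of five atoms in which C3 is bonded to C6 and C5 to O8. Inside each partner the drawn bonds give way too: C6-N1 drops to a double bond, and C3-C5 drops to a single bond. At the transition state the reacting atoms form a ring of five atoms.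

That leaves several questions. Does the path run through an intermediate? Where on the path does the transition state lie? How does each of the two new bonds come along? And how high is the barrier?

Two conventions are needed for the walk along the path. On the bonding, by bond order is meant the Wiberg bond order in the IAO basis, by charge the IAO charge. On the energies, barriers are counted from the complex of the two partners; unless something else is named they are given in electronic energy, in the gas phase, at B3LYP-D3(BJ)/def2-SVP.

As to the shape of the path, the path runs in one stage.

Now begin at the reactant end and look at the two gaps, from C6 to C3 and from O8 to C5. In the calculation, 2% into the stretch of the path in which the bonds change, the electronic energy at B3LYP-D3(BJ)/def2-SVP in the gas phase stands at 10.8 kcal/mol above the complex of the two partners; C6-C3 is 2.58 Å long (bond order 0.06), O8-C5 is 2.61 Å long (0.05).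

Next, look for the top of the hill. The computed path shows that the transition state lies at 31% of the stretch of the path in which the bonds change, and judged by how far the bond changes have come, the transition state is early. The height there comes out as a barrier of 16.3 kcal/mol in electronic energy above the complex of the two partners at B3LYP-D3(BJ)/def2-SVP in the gas phase. A single-point energy on the same geometries gives a barrier of 19.1 kcal/mol in electronic energy above the complex of the two partners at ωB97M-V/def2-TZVP//B3LYP-D3(BJ)/def2-SVP in the gas phase.

Then your question about the two new bonds. For the carbon-carbon bond, C6-C3 reaches half of its change at 46% of the stretch of the path in which the bonds change. For the oxygen-carbon bond, O8-C5 reaches half of its change at 53% of that stretch.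

Finally, go to the product end and look once again at the same two distances, which are now edges of the ring, and at the energy of the system. There, 96% into the stretch of the path in which the bonds change, the electronic energy at B3LYP-D3(BJ)/def2-SVP in the gas phase stands at 28.3 kcal/mol below the complex of the two partners; C6-C3 is 1.62 Å long (bond order 0.92), O8-C5 is 1.65 Å long (0.84).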